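`CS[C:3]([O:5][CH2:2][C:6](c1ccc([N+](=O)[O-])cc1)=[CH2:1])=[S:7]`

The bond S7-C1 has to be made and the bond O5-C2 has to be broken in the reaction `CS[C:3]([O:5][CH2:2][C:6](c1ccc([N+](=O)[O-])cc1)=[CH2:1])=[S:7]>>CS[C:3](=[O:5])[S:7][CH2:1][C:6](c1ccc([N+](=O)[O-])cc1)=[CH2:2]`. The step drawn here, read from left to right, is a concerted [3,3] rearrangement of an O-allylic thiono compound to the S-allylic thiolo compound. The reactant, `[CH2:1]=[C:6]([CH2:2][O:5][C:3](=[S:7])SC)c1ccc([N+](=O)[O-])cc1`, has at C3 three attached atoms: the doubly bonded sulfur S7, the singly bonded oxygen O5, and the sulfur of a methylthio group. O5 is joined to the methylene carbon C2, and C2 is joined to the alkene carbon C6. C6 bears C2, the terminal methylene carbon C1 through a double bond, and a benzene ring with a nitro group in the para position. S7 and C1, the two atoms to be joined, are the ends of the chain S7, C3, O5, C2, C6, C1, and at the saddle point these six reacting atoms form a ring with a boat shape. In the product, `[CH2:2]=[C:6]([CH2:1][S:7][C:3](=[O:5])SC)c1ccc([N+](=O)[O-])cc1`, S7-C1 is the new bond and O5-C2 is lost. C3-O5 rises to a double bond and S7-C3 drops to a single bond, giving C3 a carbonyl oxygen, O5, and two singly bonded sulfur atoms, S7 and the methylthio sulfur. C2-C6 rises to a double bond and C6-C1 drops to a single bond. C2 is now the terminal methylene carbon, and C1 is a methylene carbon between S7 and C6. On geometries from B3LYP-D3(BJ)/def2-SVP throughout: electronic energies in the gas phase, with barriers from the reactant at its lowest located minimum. This step's barrier reads 23.8 kcal/mol at B3LYP-D3(BJ)/def2-SVP and 22.8 kcal/mol at B3LYP-D3(BJ)/def2-TZVP, a move by -1.0 kcal/mol. That move has a median of -1.4 kcal/mol in its class (201 steps computed alike) and runs from -2.1 kcal/mol to -0.8 kcal/mol in eight of ten: this step lies inside that span. An estimate for a next step of the class computed alike: its barrier at B3LYP-D3(BJ)/def2-SVP and the class's median on top, 0.7 kcal/mol either way, for the barrier at B3LYP-D3(BJ)/def2-TZVP; eight of ten or more of the counted steps bear that out. With nothing added this step's barriers at B3LYP-D3(BJ)/def2-SVP and at B3LYP-D3(BJ)/def2-TZVP lie 1.0 kcal/mol apart; adding the median gives 22.4 kcal/mol and leaves 0.4 kcal/mol: within the allowance. The 201 steps counted include this step.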